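In `COC(=O)[C@@:4]12[C@H](C)[C@@H]([N+](=O)[O-])[C@@H:9]([CH:7]=[CH:3]1)[O:2][C:5]2=O>>COC(=O)[C:4]1=[CH:3][CH:7]=[CH:9][C@H]([N+](=O)[O-])[C@H]1C.O=[C:5]=[O:2]`, C4-C5 and C9-O2 break, while C4-C3, C7-C9 and O2-C5 each rise to a double bond and C3-C7 drops to a single bond. The step drawn here, read from left to right, is a retro-Diels-Alder loss of carbon dioxide from the bicyclic adduct of a 2-pyrone and an alkene. The reactant is a bicyclic lactone with C4 and C9 as its bridgehead atoms, joined by three bridges of two atoms each: C3 and C7, which carry the one carbon-carbon double bond of the skeleton; C5 and O2, the lactone bridge, with C5 as its carbonyl carbon; and a saturated pair of carbons, of which the one on C4 bears a methyl group and the one on C9 a nitro group. C4 also bears a methyl ester group, and C9 a hydrogen atom. C5 and O2 leave as one unit with the carbonyl oxygen on C5, as carbon dioxide, `O=[C:5]=[O:2]`. The remaining six-membered carbocycle, `COC(=O)[C:4]1=[CH:3][CH:7]=[CH:9][C@H]([N+](=O)[O-])[C@H]1C`, holds C4, C3, C7 and C9 as a run of four carbons with two double bonds separated by one single bond. C4, bonded to four carbons in the reactant, has three carbon neighbours in the product, one of them the ester carbon. C9, bonded to O2 in the reactant, has carbon and hydrogen neighbours in the product. A solvent model enters by single points alone, on the geometries optimised in the gas phase; every barrier here is an electronic energy at B3LYP-D3(BJ)/def2-SVP; the zero of every barrier is the reactant at its lowest located minimum. From the gas phase to a conductor-like polarizable continuum model of acetonitrile this step's barrier goes from 29.6 kcal/mol to 28.5 kcal/mol: a change of -1.1 kcal/mol. In the class as counted, 400 steps, the median of the shifts is -1.8 kcal/mol, and -2.4 kcal/mol to -0.8 kcal/mol is the span of eight in ten; this step, itself counted, lies within that span. Should a further step of the class come up, the estimate of the barrier in the conductor-like model of acetonitrile is the value in the gas phase less 1.8 kcal/mol; the margin on that is 1.0 kcal/mol, the farthest that the span runs from its median; the margin speaks of the shift alone and leaves open whether the continuum model is right; more than half of the median shift is margin here (1.0 kcal/mol of 1.8 kcal/mol): the direction carries to a further step, the size much less so. Carried out on this step, the rule gives 29.6 kcal/mol less 1.8 kcal/mol, that is 27.8 kcal/mol, and the calculation in the conductor-like model of acetonitrile has 28.5 kcal/mol, and that leaves 0.7 kcal/mol, inside the margin; had nothing been taken off, 1.1 kcal/mol would lie between the two. On the same geometries the more reliable ωB97M-V/def2-TZVP gives this step a gas-phase barrier of 37.2 kcal/mol.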